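A: How high is the barrier for this step on the rhodium complex?

B: Start from the drawing. `[Rh+2:2]<-1<-2<-3<-4(<-[cH]5[cH]1[cH-]2[cH]4[cH]35)([O:4]C(=[O:3])C)<-[n:1]1c(c(C)cc(n1)O)-c1[cH:6]c2c(cc1)NC(=O)C2(C)C>>[Rh+2:2]<-1<-2<-3<-45(<-[O:4]=C([OH:3])C)(<-[n:1]6nc(O)cc(c6-c6[c:6]5c5C(C)(C(Nc5cc6)=O)C)C)<-[cH]5[cH]4[cH-]3[cH]2[cH]15` What happens here is a carbon-hydrogen cleavage at rhodium in which a bound carboxylate takes the hydrogen.

A: Which calculation stands behind the answer?

B: Both energies and geometries are those of OrbMol v2, which is a neural network potential.

A: What sits on the metal?

B: The ligands on Rh2 at the start include cyclopentadienyl and acetate. The acetate holds the metal through O4 alone, and O3 stands free. N1 also holds the metal; it belongs to a ring of adjacent nitrogens that carries a methyl and a hydroxy group. The carbon beside N1 bears the aryl ring with C6 and H6, and that aryl ring is fused to a lactam with a gem-dimethyl carbon. The system bears one positive charge, with no counterion. At the start C6 touches Rh2, though the drawing shows no bond. By the drawing, Rh2-C6 and H6-O3 form, and C6-H6 breaks.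

A: Tell me the forecast first.

B: The forecaster saw the drawing, the kind of step and a note on the starting form, and no number. It read a cationic rhodium centre, made electrophilic by its charge, with O3 poised to take an acidified H6 in a short concerted shuttle. It reasoned that C6, already sitting at the metal, had paid much of the cost of approach, which favoured a modest barrier. Against this it weighed the crowded position of C6 beside the ring carbon carrying the gem-dimethyl group, which would press on the cyclopentadienyl ring, and the methyl on the diazine ring, which would resist the coplanarity of the chelate, and it placed the barrier somewhat above the easiest cases. For the product it set a strong rhodium-aryl bond against the loss of the anionic oxygen donor and that strain, and it judged the step near thermoneutral, slightly uphill. It pictured a fairly central, somewhat late saddle, with the metal and C6 almost at bonding distance, C6-H6 well stretched and the proton roughly shared with O3.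

A: Now the calculation, level first.

B: OrbMol v2 aims to copy ωB97M-V/def2-TZVPD, and a small network taught at this level on like steps corrected the electronic energies.

A: What is the energy scale?

B: Counting starts at the first minimum, in gas-phase electronic energy. The step takes a climb of 7.5 kcal/mol to the saddle point. The barrier rests on a single initial conformer. The barrier starts from the form with a free carboxylate arm, not from the chelate. For the barrier the guess was 13.0 kcal/mol, 5.5 kcal/mol too high. Zero-point energy is not part of the electronic energies, and a hydrogen moves in this step.

A: Where does the step end?

B: At the finish the acid stays on the metal through O4, and N1 and C6 complete a chelate ring on rhodium. The second minimum sits 11.5 kcal/mol below the first. On the end minus the start the forecaster said 2.0 kcal/mol, which is 13.5 kcal/mol too high. The product faces a barrier that comes to 19.0 kcal/mol for the way back.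

A: What does the saddle look like?

B: C6-H6 goes from 1.08 Å at the outset to 1.32 Å at the top. On C6-H6 in the transition state the forecaster said 1.36 Å, which is 0.04 Å too long. At the top Rh2-C6 comes to 2.21 Å; it is 2.54 Å at the outset and 2.04 Å at the finish. The guess for Rh2-C6 at the saddle point, 2.18 Å, came out 0.03 Å too short. H6-O3 runs from 1.33 Å at the top to 0.98 Å at the finish. Rh2-O4 reads 2.07 Å at the top, against 2.03 Å at the outset and 2.14 Å at the finish. The angle C6-H6-O3 measures 169° at the top. The angle N1-Rh2-C6 is 77° at the top and 79° at the finish. The angle O4-Rh2-C6 measures 99° at the top.

A: What of the rest of the cycle?

B: The other steps of the cycle were not computed.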